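What can be read off the drawings before anything is computed? The azide `Clc1ccc([N:6]=[N+:5]=[N-:4])cc1` carries its chlorophenyl ring on N6, has N5 in the middle and ends in the bare nitrogen N4. The alkyne `CO[C:3]#[C:8]C` has a triple bond between C3 and C8, with the methoxy group on C3 and a methyl group on C8. Each end of the azide can reach each end of the alkyne, and that leaves two ways to close a ring of five atoms.

What has to be known about the two ways? The drawn bonds come first. In `Clc1ccc([N:6]=[N+:5]=[N-:4])cc1.CO[C:3]#[C:8]C>>CO[c:3]1[n:4][n:5][n:6](-c2ccc(Cl)cc2)[c:8]1C`, N6-C8 forms and N4-C3 forms, giving `COc1nnn(-c2ccc(Cl)cc2)c1C`, and this is the methoxy-bearing carbon at terminal nitrogen path. In `Clc1ccc([N:6]=[N+:5]=[N-:4])cc1.CO[C:3]#[C:8]C>>CO[c:3]1[n:6](-c2ccc(Cl)cc2)[n:5][n:4][c:8]1C`, N6-C3 forms and N4-C8 forms, giving `COc1c(C)nnn1-c1ccc(Cl)cc1`, and this is the methoxy-bearing carbon at substituted nitrogen path. Two bonds form in each case, and only their pairing differs.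

What could be expected from the structures alone? The forecaster reasoned that the methoxy group on C3 would push electron density through the triple bond onto C8. The forecaster judged that C8 should be the nucleophilic carbon and that C3 should be the electrophilic one. It reasoned that the chlorophenyl ring would make the azide an electrophilic partner. The forecaster thought that N4 would best accept electrons from C8 and that N6 would end up bonded to C3. The forecaster expected that the methoxy-bearing carbon at substituted nitrogen path would have the lower barrier. It guessed a figure for the gap.

The setting, unless another is named: electronic energy, ωB97M-V/def2-TZVP//B3LYP-D3(BJ)/def2-SVP, the gas phase, with a barrier measured from the separated molecules. The blind forecast that the methoxy-bearing carbon at substituted nitrogen path would have the lower barrier holds: the barrier in electronic energy above the separated molecules at ωB97M-V/def2-TZVP//B3LYP-D3(BJ)/def2-SVP in the gas phase on the methoxy-bearing carbon at substituted nitrogen path, 19.4 kcal/mol, is lower than that on the methoxy-bearing carbon at terminal nitrogen path, 22.8 kcal/mol. As for the size of the gap, the blind forecast of 4.0 kcal/mol for the gap by which the methoxy-bearing carbon at substituted nitrogen path would lie below the other, both barriers taken in electronic energy above the separated molecules at ωB97M-V/def2-TZVP//B3LYP-D3(BJ)/def2-SVP in the gas phase, came out 0.6 kcal/mol too large, which counts as a hit.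

A sceptic still wants the plain standing of the two paths. The methoxy-bearing carbon at substituted nitrogen path is favoured over the methoxy-bearing carbon at terminal nitrogen path, of the paths computed. In the calculation, the barrier in electronic energy above the separated molecules at ωB97M-V/def2-TZVP//B3LYP-D3(BJ)/def2-SVP in the gas phase of the methoxy-bearing carbon at substituted nitrogen path lies 3.4 kcal/mol below that of the methoxy-bearing carbon at terminal nitrogen path.

What do the transition states themselves look like? The bond orders are of Wiberg's kind, in the IAO basis and the charges are IAO charges, at B3LYP-D3(BJ)/def2-SVP. How far has each new bond come? N6-C8 stands at 18% of its change in bond order at the transition state of the methoxy-bearing carbon at terminal nitrogen path, and N4-C3 stands at 22% of its change in bond order. The rival pairing needs the same question. N6-C3 stands at 20% of its change in bond order at the transition state of the methoxy-bearing carbon at substituted nitrogen path, and N4-C8 stands at 21% of its change in bond order. Are those two bonds in balance? At the transition state of the methoxy-bearing carbon at substituted nitrogen path, N4-C8 and N6-C3 are about equally far along. And where on the way from the molecules to the ring do the saddle points stand? The transition state is early in both paths.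

Can the charges on the reacting atoms tell the two saddle points apart? The two alkyne carbons are the place to start, and the calculation has C3 with a charge of 0.10 e at the transition state of the methoxy-bearing carbon at terminal nitrogen path and C8 with a charge of -0.08 e. The nitrogens of that same saddle point show N6 with a charge of -0.19 e and N4 with a charge of -0.16 e. The other saddle point has C3 with a charge of 0.15 e at the transition state of the methoxy-bearing carbon at substituted nitrogen path and C8 with a charge of -0.13 e. Its nitrogens show N6 with a charge of -0.17 e and N4 with a charge of -0.14 e.

The two finished rings are still to be asked about. The reaction energy in electronic energy between the separate, relaxed molecules of the two sides at ωB97M-V/def2-TZVP//B3LYP-D3(BJ)/def2-SVP in the gas phase on the methoxy-bearing carbon at substituted nitrogen path, -76.0 kcal/mol, is higher than that on the methoxy-bearing carbon at terminal nitrogen path, -79.9 kcal/mol.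

One check remains: what does the method behind the geometries say on its own? The barrier in electronic energy above the separated molecules at B3LYP-D3(BJ)/def2-SVP in the gas phase on the methoxy-bearing carbon at terminal nitrogen path, 15.9 kcal/mol, is higher than that on the methoxy-bearing carbon at substituted nitrogen path, 13.6 kcal/mol.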